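On seeing the structures, the forecaster thought of a shift of the hydrazinyl nitrogen along a chain of three carbons. The reactant is `[H]/N=C(/C=C(C)C)NN`, with labels `[H]/N=[C:7](/[CH:6]=[C:8](C)C)[NH:2]N`. In it N2 is attached to C7, the carbon that also carries the imine nitrogen. C7 is joined to C6, and C6 is drawn with a double bond to C8, the carbon with the two methyl groups. The product is `C[C:8](C)([CH:6]=[C:7]=N)[NH:2]N`. There N2 stands on C8, and C6 and C7 belong to a cumulated unit that ends in nitrogen. Read off the drawings, N2-C8 forms and N2-C7 breaks. C8-C6 drops to a single bond, and C7-C6 rises to a double bond. The reacting atoms N2, C7, C6 and C8 close a ring of four atoms at the transition state.

The forecaster pictured a bridged arrangement in which N2 would be engaged with both carbons at once. It reasoned that a migration of this kind lacks a good orbital match, so that the barrier should be high. The forecaster thought that the lone pair on N2 and the imine nitrogen on C7 might lend some help. The forecaster judged that exchanging the conjugated amidine for the cumulated product should cost energy. It reasoned that the two methyl groups would make C8 a reluctant partner for a new bond. Because the product was thought to be the side of greater energy, the transition state was expected to be late. The new bond to C8 should then be fairly developed, and the old bond to C7 was expected to be stretched well beyond a normal single bond. The forecaster expected the breaking bond to be the longer of the two partial bonds.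

The geometry of the saddle point comes first. The new contact appears in the optimised structure as N2-C8 measuring 1.95 Å at the transition state, against N2-C8 measuring 1.47 Å at the product end of the path. For this distance, the blind forecast of 1.95 Å for N2-C8 at the transition state is exactly the calculated value and counts as a hit. The bond that has to go starts as N2-C7 measuring 1.40 Å at the reactant end of the path, and the saddle point shows N2-C7 measuring 1.53 Å at the transition state. The forecast of 2.15 Å for N2-C7 is 0.62 Å longer than the calculated value. Set side by side, N2-C8 at the transition state, 1.95 Å, is longer than N2-C7, 1.53 Å. The forecast that the breaking bond would be the longer of the two does not hold.

Lengths alone leave open how much bonding each contact carries. For what follows, the bond orders are of Wiberg's kind, in the IAO basis and the charges are IAO charges, at B3LYP-D3(BJ)/def2-SVP. The analysis returns N2-C8 with a bond order of 0.48 at the transition state and N2-C7 with a bond order of 0.85. Within the carbon chain it gives C8-C6 with a bond order of 1.19 and C7-C6 with a bond order of 1.35. Counted as progress, N2-C8 has covered 49% of the way to its product bond order, while N2-C7 has covered 23% of the way to its product bond order. As to the sequence, along the path N2-C8 changes before N2-C7, and the path runs in two stages through a single transition state, with no minimum between them. The charges can be followed on the two atoms of the new bond. For the migrating nitrogen the calculation has N2 with a charge of -0.27 e at the reactant end of the path and N2 with a charge of -0.17 e at the transition state. The receiving carbon is found as C8 with a charge of 0.06 e at the reactant end of the path and C8 with a charge of 0.22 e at the transition state.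

The place of the saddle point between the two minima is the next question. On average the two forming and breaking bonds stand at 36% of their change in bond order. On that question, the blind forecast that the transition state would be late does not hold: the transition state is early.

The energies remain. Their convention is stated once: the level is ωB97M-V/def2-TZVP//B3LYP-D3(BJ)/def2-SVP in the gas phase and the energies are given in electronic energy, unless something else is named; a barrier is counted from the minimum at the reactant end of the path. The two minima are separated by a reaction energy of 15.2 kcal/mol in electronic energy between the minima at the two ends of the path at ωB97M-V/def2-TZVP//B3LYP-D3(BJ)/def2-SVP in the gas phase. The climb to the four-membered saddle point is a barrier in electronic energy above the minimum at the reactant end of the path at ωB97M-V/def2-TZVP//B3LYP-D3(BJ)/def2-SVP in the gas phase that comes to 60.8 kcal/mol. With regard to its height, the blind forecast of 45.0 kcal/mol for the barrier in electronic energy above the minimum at the reactant end of the path at ωB97M-V/def2-TZVP//B3LYP-D3(BJ)/def2-SVP in the gas phase lies 15.8 kcal/mol under the calculated value.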